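`C[C:9](C)=[O+:7][O-:5].Fc1cccc(CC[SH:6])c1`

Two methyl groups sit on C9, the carbon of the carbonyl oxide, and a two-carbon chain ending in a fluorinated benzene ring sits on S6, the sulfur of the thiol, in the step as drawn: `C[C:9](C)=[O+:7][O-:5].Fc1cccc(CC[SH:6])c1>>C[C:9](C)([O:7][OH:5])[S:6]CCc1cccc(F)c1`. The step drawn here, read from left to right, is an addition of the S-H bond of a single thiol molecule across a carbonyl oxide, computed in the gas phase.

On the left stand two separate molecules. In the carbonyl oxide, C9 bears no hydrogen and is joined to O7 by a double bond. O7 carries a formal positive charge, and its neighbour, the terminal oxygen O5, carries a formal negative charge. In the thiol, S6 is bonded to H6 and to a methylene group. A second methylene group links that one to the six-membered ring, and the fluorine stands meta to the chain on that ring. On the right stands one molecule. Its C9 is bonded to four atoms: the carbons of the two methyl groups, O7 and S6. O7 and O5 make up a hydroperoxide group on C9, with H6 at its end, and S6 forms a thioether link between C9 and the methylene chain. Two bonds form: C9-S6 joins the two molecules, and O5-H6 gives the terminal oxygen its hydrogen. One bond breaks: S6-H6 is lost as H6 passes from S6 to O5. C9-O7 drops to a single bond, and the product carries no formal charges.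

Electronic energies in the gas phase are used throughout; a reaction energy is the difference between the separate, relaxed molecules of the two sides; one set of geometries, optimised at B3LYP-D3(BJ)/def2-SVP, serves both levels. This step's reaction energy is -33.7 kcal/mol at B3LYP/def2-SVP and -40.5 kcal/mol at B3LYP-D3(BJ)/def2-SVP: the reaction energy shifts by -6.8 kcal/mol. Over 92 counted steps of this class, the shift has its median at -8.5 kcal/mol; -9.9 kcal/mol to -7.4 kcal/mol holds eight of ten; among those counted, this step lies over that span. Given a further step of the class, the estimate of the reaction energy at B3LYP-D3(BJ)/def2-SVP is the value at B3LYP/def2-SVP less 8.5 kcal/mol, give or take 1.4 kcal/mol, as far as that span reaches from the median; what the margin covers is the shift's spread among the counted steps, not the error of either level. For this step the rule yields -33.7 kcal/mol less 8.5 kcal/mol, that is -42.2 kcal/mol; the value computed at B3LYP-D3(BJ)/def2-SVP is -40.5 kcal/mol, 1.7 kcal/mol away, outside the margin; the rule aside, 6.8 kcal/mol separates the value at B3LYP/def2-SVP from the value at B3LYP-D3(BJ)/def2-SVP.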